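In `CC(C)([Si](C)(C)C)[CH:5]=[O+:1][BH3-:7]>>CC(C)([Si](C)(C)C)[CH2:5][O:1][BH2:7]`, H7-C5 has to be made and B7-H7 has to be broken. The step drawn here, read from left to right, is a hydride shift from boron to carbon in the Lewis adduct of a borane and a carbonyl compound. The reactant, `[BH3-:7][O+:1]=[CH:5]C(C)(C)[Si](C)(C)C`, is one molecule: an aldehyde whose oxygen, O1, is bonded to a boron atom, B7. It is neutral overall, but the drawing puts a positive formal charge on O1 and a negative formal charge on B7. B7 is four-coordinate, bearing three hydrogen atoms, one of which is H7, in addition to O1. The carbonyl carbon, C5, is three-coordinate: it is double-bonded to O1 and carries one hydrogen atom and a carbon with no hydrogen on it. That neighbouring carbon bears two methyl groups and a trimethylsilyl group, which places the silicon atom one carbon away from C5. The product, `[BH2:7][O:1][CH2:5]C(C)(C)[Si](C)(C)C`, is also one neutral molecule, and none of its atoms carries a formal charge. C5-O1 drops to a single bond, and the carbonyl group is gone. C5 is four-coordinate in the product, with the former H7 as its second hydrogen atom. B7 is three-coordinate there, bearing two hydrogen atoms and O1, which now links C5 to B7.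

Each reaction energy is the difference between the reactant and the product, each at its lowest located minimum: what the product side has, less what the reactant side has; in this class one molecule becomes another; the geometries, the harmonic frequencies and the energies all come from one level, B3LYP-D3(BJ)/def2-SVP in the gas phase; each species counts as an ideal gas at 1 atm, 298.15 K. The electronic reaction energy of this step, -31.6 kcal/mol, becomes -28.6 kcal/mol in free energy: the correction amounts to +3.0 kcal/mol. By itself the entropy term is +1.1 kcal/mol: no molecule is gained or lost, so little free motion is traded for vibration or back; the rest of the correction, +1.9 kcal/mol, is zero-point energy and thermal enthalpy. Class aside, over 14,077 computed steps in which one molecule becomes another, none larger than 26 non-hydrogen atoms, the middle one of the corrections is 0.0 kcal/mol; four in five stay between -1.7 kcal/mol and +2.8 kcal/mol; so a step of no known class is estimated by its electronic reaction energy unchanged, with 2.8 kcal/mol as the margin. The 253 steps counted for this class have their median correction at +2.8 kcal/mol, and four in five of the corrections lie between +1.7 kcal/mol and +3.7 kcal/mol; this step lies inside that range. Knowing the class sharpens the estimate: add 2.8 kcal/mol to the electronic reaction energy of a further step to reach the one in free energy, margin 1.1 kcal/mol, as far as that range reaches from the median; the margins told here describe the correction's spread, not the reaction energy's accuracy. On this step the coarser rule adds nothing: -31.6 kcal/mol against -28.6 kcal/mol computed, 3.0 kcal/mol apart, outside the coarser rule's margin of 2.8 kcal/mol. By the class's median, -31.6 kcal/mol plus 2.8 kcal/mol, the estimate for this step is -28.8 kcal/mol: a gap of 0.2 kcal/mol to the computed -28.6 kcal/mol, inside the class's margin of 1.1 kcal/mol; on this step the class's rule is the closer of the two.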